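The reacting part of `[CH2:1]=[CH:10][CH2:3][O:9][c:7]1[cH:5][cH:8][cH:11]c(-c2c(F)c(F)c(F)c(F)c2F)c1` is an allyl group on O9, and O9 sits on the ring carbon C7. The neighbouring ring carbon C5 carries only a hydrogen, as do C8 and C11 further round. The pentafluorophenyl group stands on an unlabelled ring carbon, meta to C7 and para to C5, so it is attached to none of the reacting atoms. In going to `[CH2:3]=[CH:10][CH2:1][C@@H:5]1[CH:8]=[CH:11]C(c2c(F)c(F)c(F)c(F)c2F)=C[C:7]1=[O:9]`, C5-C1 forms and O9-C3 breaks. C7-O9 rises to a double bond, C3-C10 rises to a double bond, and C10-C1 drops to a single bond. In the ring, C5-C7 and C5-C8 drop to single bonds and C8-C11 rises to a double bond. The product is a cyclohexadienone with the allyl group on a new stereocentre at C5.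

The step drawn here, read from left to right, is a Claisen-type [3,3]-sigmatropic rearrangement of an allyl vinyl or allyl aryl ether, sulfide or amine.

The transition state in the calculation is a boat, with six of the labelled atoms in its ring.

The forecaster reasoned that the dienone would lie above the ether because the ring loses its sextet, despite the strong carbonyl. It argued that a boat would cost extra over a chair. It reasoned that the electron pull of the pentafluorophenyl group should slow the shift and should destabilise the dienone. The forecaster concluded that the barrier would be that of a chair plus the boat's penalty, and that the dienone would lie uphill of the ether.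

Barriers are counted from the reactant at its lowest located minimum; unless something else is named they are given in electronic energy, in the gas phase, at ωB97M-V/def2-TZVP//B3LYP-D3(BJ)/def2-SVP. For the boat saddle point the calculation finds a 45.7 kcal/mol barrier in electronic energy above the reactant at its lowest located minimum at ωB97M-V/def2-TZVP//B3LYP-D3(BJ)/def2-SVP in the gas phase. The blind forecast of 37.0 kcal/mol for the barrier in electronic energy above the reactant at its lowest located minimum at ωB97M-V/def2-TZVP//B3LYP-D3(BJ)/def2-SVP in the gas phase came out 8.7 kcal/mol too low. On the product side the calculation has a 10.9 kcal/mol reaction energy in electronic energy between the separate, relaxed molecules of the two sides at ωB97M-V/def2-TZVP//B3LYP-D3(BJ)/def2-SVP in the gas phase. The blind forecast of 10.0 kcal/mol for the reaction energy in electronic energy between the separate, relaxed molecules of the two sides at ωB97M-V/def2-TZVP//B3LYP-D3(BJ)/def2-SVP in the gas phase came out 0.9 kcal/mol too low, which counts as a hit.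

The next question is how high the same saddle point stands under other methods. The barrier in electronic energy above the reactant at its lowest located minimum in the gas phase, always with the saddle point and the minima on both sides as optimised at B3LYP-D3(BJ)/def2-SVP, comes to 38.7 kcal/mol at B3LYP-D3(BJ)/def2-SVP, 37.1 kcal/mol at B3LYP-D3(BJ)/6-31G(d), 47.2 kcal/mol at ωB97X-D/def2-SVP, 45.2 kcal/mol at ωB97X-D/def2-TZVP and 45.7 kcal/mol at ωB97M-V/def2-TZVP. Each shift can be read against the level that produced the geometries. The first comparison changes the basis set alone. In electronic energy in the gas phase, the change from B3LYP-D3(BJ)/def2-SVP to B3LYP-D3(BJ)/6-31G(d)//B3LYP-D3(BJ)/def2-SVP lowers the barrier, counted from the reactant at its lowest located minimum, by 1.5 kcal/mol. The two remaining comparisons change the functional, and the last changes the basis set as well. In electronic energy in the gas phase, the change from B3LYP-D3(BJ)/def2-SVP to ωB97X-D/def2-SVP//B3LYP-D3(BJ)/def2-SVP raises the barrier, counted from the reactant at its lowest located minimum, by 8.5 kcal/mol. In electronic energy in the gas phase, the change from B3LYP-D3(BJ)/def2-SVP to ωB97X-D/def2-TZVP//B3LYP-D3(BJ)/def2-SVP raises the barrier, counted from the reactant at its lowest located minimum, by 6.5 kcal/mol.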